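`OC[c:2]1[n:5][n:7][cH:11][n:6][n:9]1.[CH:1]#[CH:10]>>OC[C@:2]12[N:5]=[N:7][C@H:11]([N:6]=[N:9]1)[CH:10]=[CH:1]2`

`OC[c:2]1[n:5][n:7][cH:11][n:6][n:9]1.C[C:10]#[CH:1]>>C[C:10]1=[CH:1][C@:2]2(CO)[N:5]=[N:7][C@H:11]1[N:6]=[N:9]2`

The pair shown is made of two reactions of a single class: each time, from left to right as drawn, a Diels-Alder reaction of an azine with an alkyne.

The hydrogen member and the methyl member share one molecule on the left-hand side: a six-membered ring of two carbons and four nitrogens, running C2, N5, N7, C11, N6, N9, with a hydroxymethyl group on C2 and a hydrogen on C11. Beside it stands an alkyne with the triple bond C1-C10. The right-hand side of each reaction is a single bicyclic molecule: C2 and C11 are its bridgeheads, linked by three bridges of two atoms each, namely N5 and N7, N9 and N6, C1 and C10. It has two new bonds, C2-C1 and C11-C10, and no bond between two atoms is gone. C2-N5, C2-N9, N6-C11 and N7-C11 each drop to a single bond. N5-N7 and N9-N6 each rise to a double bond. C1-C10, triple on the left-hand side, is double on the right-hand side. The one group that is changed sits on C10: a hydrogen in the hydrogen member, a methyl group in the methyl member. On the left-hand side it stands on an alkyne carbon. On the right-hand side it stands on that same atom, which is then bonded to C11 and double-bonded to C1. The group therefore sits directly on an atom whose bonds change.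

Only the medium changes; the reaction energies stay electronic and at B3LYP-D3(BJ)/def2-SVP; lower means further towards the negative; at 1.0 kcal/mol or less apart, two reaction energies are too close to call; reactants and products keep their gas-phase structures, and the solvent model is applied to these in a single-point calculation; either member's reaction energy is a difference between the separate, relaxed molecules of the two sides: right-hand side less left-hand side.

For the reaction energy in the gas phase the calculation returns -43.0 kcal/mol for the hydrogen member and -40.5 kcal/mol for the methyl member; the hydrogen member's reaction energy is the lower of the two, by 2.5 kcal/mol.

In a conductor-like polarizable continuum model of toluene the reaction energy of the hydrogen member is -41.0 kcal/mol and that of the methyl member -38.7 kcal/mol, so that the hydrogen member lies 2.3 kcal/mol lower.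

The difference, the methyl member's reaction energy less the hydrogen member's, is itself a reaction energy: that of a formal exchange, the methyl member's reaction run forwards and the hydrogen member's run backwards.

The step from the gas phase to the conductor-like model of toluene changes the reaction energy of the hydrogen member by +2.0 kcal/mol and that of the methyl member by +1.8 kcal/mol; with its sign, the difference is +2.5 kcal/mol before and +2.3 kcal/mol after the change, 0.2 kcal/mol apart.

From 84 reactions of this class 100 pairs were formed and counted: the median sizes are 1.9 kcal/mol for the shift of a reaction energy and 0.2 kcal/mol for the change of a difference; in eight pairs out of ten the change stays at 0.4 kcal/mol or less; a lower member can be named in the gas phase in 82 pairs: in the conductor-like model of toluene the same member is lower in 78, the other in none, and the call is too close in 4; this pair is one of the pairs counted for the class.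

If a further pair from the class is to be judged, the difference in the gas phase serves as the estimate in the conductor-like model of toluene, to within 0.4 kcal/mol eight times out of ten; the ranking is kept in 78 of 82 ranked pairs; a difference changes by 0.2 kcal/mol in the median, a reaction energy on its own shifts by 1.9 kcal/mol: at least twice as much; the counts compare one setting with the other and give no verdict on the continuum model.

In this pair the difference changes by 0.2 kcal/mol, within the rule's 0.4 kcal/mol; the hydrogen member stays the lower member, in the gas phase and in the conductor-like model of toluene.

How often such an estimate holds was counted on some computed cases of the class; for further cases it may hold less often.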